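The furan `Cc1cocc1N` carries a methyl group and an amino group on its two ring carbons away from the oxygen. With labels it reads `Cc1c[o:3][cH:4][c:8]1N`. C4 sits between the ring oxygen O3 and C8, and it bears the hydrogen H4. C8 bears the amino group, and its other ring neighbour is the carbon with the methyl group. In the product `CC1=C[O+:3]=[C-:4][C@@H:8]1N`, the former H4 stands on C8, which now has four single bonds and is a stereocentre. C4 is left with two neighbours only and is drawn with a negative formal charge, next to a positive one on O3.

The step is a shift of one hydrogen between neighbouring carbons. The C4-H4 bond breaks and the C8-H4 bond forms. Along with this, the ring bond C4-C8 drops to a single bond, and O3-C4 rises to a double bond. At the saddle point the reacting atoms C4, H4 and C8 form a ring of three atoms. The saddle point and the minima on both sides of it were optimised at B3LYP-D3(BJ)/def2-SVP; each further level is a single point on those structures.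

Two questions are open. How high is the climb for a hydrogen shift that ends in a ring drawn with separated charges? And by how much does the figure move when the level is changed while the structures stay as they are?

As to convention, energies are given in electronic energy at B3LYP-D3(BJ)/def2-SVP in the gas phase, unless something else is named, and a barrier is counted from the minimum at the reactant end of the path. For the barrier, the calculation gives the following result: with the saddle point and the minima on both sides kept as optimised at B3LYP-D3(BJ)/def2-SVP, the barrier in electronic energy above the minimum at the reactant end of the path in the gas phase comes to 66.4 kcal/mol at M06-2X/def2-TZVP, 64.1 kcal/mol at ωB97M-V/def2-TZVP and 69.1 kcal/mol at B3LYP-D3(BJ)/def2-SVP.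

The energy of the product end is the next quantity. The geometry's own level gives a reaction energy of 65.9 kcal/mol in electronic energy between the minima at the two ends of the path at B3LYP-D3(BJ)/def2-SVP in the gas phase. The first of the single-point levels gives a reaction energy of 62.9 kcal/mol in electronic energy between the minima at the two ends of the path at M06-2X/def2-TZVP//B3LYP-D3(BJ)/def2-SVP in the gas phase. The second gives a reaction energy of 60.0 kcal/mol in electronic energy between the minima at the two ends of the path at ωB97M-V/def2-TZVP//B3LYP-D3(BJ)/def2-SVP in the gas phase.

There remain the shifts of the barrier against the geometry's own level, taken in the same order. For the first functional, the calculation shows that going from B3LYP-D3(BJ)/def2-SVP to M06-2X/def2-TZVP//B3LYP-D3(BJ)/def2-SVP, in electronic energy in the gas phase, lowers the barrier, counted from the minimum at the reactant end of the path, by 2.8 kcal/mol. For the second, it shows that going from B3LYP-D3(BJ)/def2-SVP to ωB97M-V/def2-TZVP//B3LYP-D3(BJ)/def2-SVP, in electronic energy in the gas phase, lowers the barrier, counted from the minimum at the reactant end of the path, by 5.0 kcal/mol.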